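Read as drawn, `CO/[C:3](=[N:4]\C)[N-:8][N+:1]#[C:2]c1ccncc1>>CO[c:3]1[n:4](C)[c:2](-c2ccncc2)[n:1][n:8]1` places a pyridine ring on C2, a methyl group on N4 and a methoxy group on C3. As drawn, from left to right, this step is a ring closure of an N-imidoyl nitrile imine to a 4H-1,2,4-triazole. The pyridine ring is joined to C2 through the carbon opposite its own nitrogen. On the left stands one open-chain molecule with two formal charges of opposite sign, negative on N8 and positive on N1. The chain runs from N4 through C3, N8 and N1 to C2, with N4 and C2 as its two ends. C3-N4 is drawn as a double bond, C2-N1 as a triple bond and N8-C3 as a single bond. On the right stands one neutral molecule with a five-membered ring and no formal charges. The new bond is C2-N4, which joins the two ends of the chain and closes that ring. The drawing shows no bond that breaks. In a Kekulé drawing of the product, C3-N4 drops to a single bond, N8-C3 rises to a double bond and C2-N1 drops from a triple to a double bond. Of the three ring nitrogens, N4 alone carries a group. The two reaction energies told here are taken between the reactant and the product, each at its lowest located minimum, as the product side's energy less the reactant side's; throughout this class one molecule becomes another; the geometries, the harmonic frequencies and the energies all come from one level, B3LYP-D3(BJ)/def2-SVP in the gas phase. In electronic energy the reaction energy is -51.7 kcal/mol, with zero-point energy -49.1 kcal/mol: this step's correction comes to +2.6 kcal/mol. The correction is a change in zero-point energy, the energy that every vibration keeps even at absolute zero: as many molecules leave as entered, and what changes is how stiff the vibrations are. Taking every class together, over 17,607 computed steps in which one molecule becomes another, none larger than 26 non-hydrogen atoms, 0.0 kcal/mol is the median correction, and from -0.9 kcal/mol to +1.9 kcal/mol lie four in five; for any such step of a class not counted here the rule by the count of molecules lets the electronic reaction energy stand as the estimate; margin 1.9 kcal/mol. +2.4 kcal/mol is the median correction of 65 counted steps of this one class; four in five of them lie from +2.1 kcal/mol to +2.7 kcal/mol; the step told here stands inside that range. Knowing the class sharpens the estimate: add 2.4 kcal/mol to the electronic reaction energy of a further step to reach the one with zero-point energy, margin 0.3 kcal/mol, and at least four in five of the counted corrections lie that near the median; what the margin covers is the correction's spread, not the error of a reaction energy. Here the rule by the count of molecules leaves -51.7 kcal/mol as it stands, and the calculation gives -49.1 kcal/mol: a gap of 2.6 kcal/mol, outside that rule's margin of 1.9 kcal/mol. The class's rule yields -51.7 kcal/mol plus 2.4 kcal/mol, that is -49.3 kcal/mol, and leaves 0.2 kcal/mol to the computed -49.1 kcal/mol: inside the class's margin of 0.3 kcal/mol; the nearer estimate is the class's. With the geometries unchanged, a better level, ωB97M-V/def2-TZVP, gives this step an electronic reaction energy of -59.5 kcal/mol.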